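`CC(=O)[C@@H:5]([CH:8]=[CH2:4])[O:2][C:3](C)=[CH2:9]`

Six atoms carry every change in this step, and at the saddle point the reacting atoms form a ring of six: O2, C3, C9, C4, C8 and C5. The calculation describes that ring as a boat, with the carbonyl of the acetyl group on C5 turned s-cis to the forming C5-C8 double bond.

What does the starting molecule look like? It is `CC(=O)[C@@H:5]([CH:8]=[CH2:4])[O:2][C:3](C)=[CH2:9]`. C5 bears an acetyl group, the vinyl group made of C8 and C4, and the oxygen O2. O2 is bonded in turn to C3, which carries a methyl group and the methylene end C9.

Which bonds have to change to reach `CC(=O)/[CH:5]=[CH:8]\[CH2:4][CH2:9][C:3](C)=[O:2]`? C9-C4 forms, joining the two methylene ends. O2-C5 breaks. C3-O2 rises to a double bond, so that C3 becomes the carbon of a new ketone. C5-C8 rises to a double bond next to the acetyl group. C9-C3 drops to a single bond, and C8-C4 drops to a single bond.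

Where do the structures come from? The saddle point and the minima on both sides were optimised at B3LYP-D3(BJ)/def2-SVP in the gas phase. Every other level named below is a single point on those structures.

How is an energy to be read in what comes next? The convention is this: unless something else is named, an energy here is an electronic energy at B3LYP-D3(BJ)/def2-SVP in the gas phase, and a barrier is counted from the reactant at its lowest located minimum.

How high is the barrier, and how much does the answer depend on the level that is asked? The shifts come ahead of the barriers, each counted from the level of the geometries.

What happens when the dispersion correction is left out and the basis set is kept? Here, in electronic energy in the gas phase, the change from B3LYP-D3(BJ)/def2-SVP to B3LYP/def2-SVP//B3LYP-D3(BJ)/def2-SVP raises the barrier, counted from the reactant at its lowest located minimum, by 2.2 kcal/mol.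

What happens when the correction stays and the basis set is exchanged? In that case, in electronic energy in the gas phase, the change from B3LYP-D3(BJ)/def2-SVP to B3LYP-D3(BJ)/def2-TZVP//B3LYP-D3(BJ)/def2-SVP moves the barrier, counted from the reactant at its lowest located minimum, by 0.2 kcal/mol, which counts as about the same.

What does the change to another functional with its own basis set do? For this saddle point, in electronic energy in the gas phase, the change from B3LYP-D3(BJ)/def2-SVP to M06-2X/6-31G(d)//B3LYP-D3(BJ)/def2-SVP raises the barrier, counted from the reactant at its lowest located minimum, by 9.0 kcal/mol.

And the remaining level? Computed on the same structures, in electronic energy in the gas phase, the change from B3LYP-D3(BJ)/def2-SVP to ωB97M-V/def2-TZVP//B3LYP-D3(BJ)/def2-SVP raises the barrier, counted from the reactant at its lowest located minimum, by 8.4 kcal/mol.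

Which barriers stand behind these shifts? Taken in the same order of levels, keeping the structures of the saddle point and of the minima on both sides as B3LYP-D3(BJ)/def2-SVP gave them, the barrier in electronic energy above the reactant at its lowest located minimum in the gas phase is 25.8 kcal/mol at B3LYP-D3(BJ)/def2-SVP, 28.0 kcal/mol at B3LYP/def2-SVP, 25.6 kcal/mol at B3LYP-D3(BJ)/def2-TZVP, 34.8 kcal/mol at M06-2X/6-31G(d) and 34.3 kcal/mol at ωB97M-V/def2-TZVP.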